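`C/[CH:1]=[CH:9]/[CH2:2][O:6]/[CH:7]=[CH:5]/C(F)(F)F`

Student: In this rearrangement, how do I follow what happens to the bonds between the starting ether and the aldehyde?

Begin with the bonds that have to be made and broken. C5-C1 forms and O6-C2 breaks. The starting molecule is `C/[CH:1]=[CH:9]/[CH2:2][O:6]/[CH:7]=[CH:5]/C(F)(F)F`, and what comes out is `C[C@H:1]([CH:9]=[CH2:2])[C@@H:5](C(F)(F)F)[CH:7]=[O:6]`. Read the labels along the chain: C1 is joined to C9, C9 to C2, C2 to O6, O6 to C7, and C7 to C5. C1 carries a methyl group and C5 carries the trifluoromethyl group. When the two chain ends C1 and C5 meet, the reacting atoms form a ring of six atoms at the transition state, and the calculation describes its shape as a boat.

The other four bonds of that ring change their order in the drawings. C7-O6 rises to a double bond, which gives the aldehyde. C2-C9 rises to a double bond, which gives the vinyl group. C5-C7 drops to a single bond, and C9-C1 drops to a single bond as well. In the product, C1 and C5 are both stereocentres, each with four different neighbours.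

The drawings leave several things open. How long are the two bonds at a given place on the path? How high is the barrier? Where does the transition state lie? Do the carbon-carbon bond and the carbon-oxygen bond change together, or one after the other?

Two conventions are needed before we walk. On the measure of bonding, by bond order is meant the Wiberg bond order in the IAO basis. On the energies, energies are given in electronic energy at B3LYP-D3(BJ)/def2-SVP in the gas phase, unless something else is named, and a barrier is counted from the minimum at the reactant end of the path.

Now start near the reactant end and look at the two ends of the chain, C1 and C5, and at the link between the oxygen and its methylene carbon. In the computed path, 24% into the stretch of the path in which the bonds change, the electronic energy at B3LYP-D3(BJ)/def2-SVP in the gas phase stands at 26.4 kcal/mol above the minimum at the reactant end of the path; C5-C1 is 2.61 Å long (bond order 0.11), O6-C2 is 1.82 Å long (0.58).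

The next thing to ask is where the top of the path is. According to the calculation, the transition state lies at 42% of the stretch of the path in which the bonds change. The climb to that place comes out as a barrier of 29.9 kcal/mol in electronic energy above the minimum at the reactant end of the path at B3LYP-D3(BJ)/def2-SVP in the gas phase. On the same geometries, a second level gives a barrier of 36.7 kcal/mol in electronic energy above the minimum at the reactant end of the path at ωB97M-V/def2-TZVP//B3LYP-D3(BJ)/def2-SVP in the gas phase.

Beyond the top, look again at the same two distances, this time close to the product end, where the drawing shows an aldehyde and a vinyl group. There, 98% into the stretch of the path in which the bonds change, the electronic energy at B3LYP-D3(BJ)/def2-SVP in the gas phase stands at 7.6 kcal/mol above the minimum at the reactant end of the path; C5-C1 is 1.75 Å long (bond order 0.86), O6-C2 is 2.56 Å long (0.02).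

Set the bond orders of the two places side by side yourself and see what each bond has done in between. That leaves your question about the sequence of the two events, and the computed bond orders settle it: along the path C5-C1 lags behind O6-C2.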